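The forecaster in this case could see the two structures, the bonds that change, the level, the medium and what was asked; it could see no number of the calculation, neither an energy nor a length nor a charge. The reaction put before it is `CC(=O)[C:8]#[N+:6][N-:1]C.CC[C:7](C)=[CH2:4]>>CC[C@:7]1(C)[N:1](C)[N:6]=[C:8](C(C)=O)[CH2:4]1`. The step drawn here, read from left to right, is a 1,3-dipolar cycloaddition of a nitrile imine to an alkene. Partner A is `C[N-:1][N+:6]#[C:8]C(C)=O`, which bears N1, N6 and C8, and partner B is `[CH2:4]=[C:7](C)CC`, which bears C4 and C7.

The drawing can be read without any computation. In partner A, C8 carries the acetyl group and is joined to N6, N6 is joined to N1, and N1 bears a methyl group. In partner B, C4 is a methylene end, and C7 carries a methyl group and an ethyl group. Two bonds form, C8-C4 and N1-C7. The product ring holds five atoms: C7, N1, N6, C8 and C4. C4-C7 drops to a single bond, and C7 ends up bearing N1, C4, the methyl group and the ethyl group. In the product the acetyl group still stands on C8, and C8 is joined to N6 by a double bond.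

From these structures the forecaster reasoned that the acetyl group would make C8 the electrophilic end of the dipole. It reasoned that the two alkyl groups on C7 would push electron density onto C4. The forecaster thought C4 nucleophilic and open to approach. It expected C8-C4 to be the favourable donor-acceptor contact. It expected the ethyl and methyl groups on C7 to resist close approach. The forecaster pictured a markedly asynchronous saddle point, with C8-C4 well along and N1-C7 lagging. The forecaster judged the barrier from a reactive dipole, the acetyl group and the electron-rich alkene. It expected harmonic free energies to add a cost for rigidification in the complex. The forecaster concluded that one advanced bond and one just beginning would make the transition state central.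

The calculation can now be taken item by item, beginning with the two distances. The optimised saddle point has C8-C4 measuring 2.23 Å at the transition state. The forecast of 2.15 Å for C8-C4 turned out 0.08 Å too short, which counts as a hit. On the side of C7 the structure has N1-C7 measuring 2.87 Å. The forecast of 2.45 Å for N1-C7 turned out 0.42 Å too short. The closed ring has C8-C4 measuring 1.51 Å at the product end of the path and N1-C7 measuring 1.50 Å.

Distances are one measure of the bonding, and bond orders are another. By bond order is meant the Wiberg bond order in the IAO basis, by charge the IAO charge, at B3LYP-D3(BJ)/def2-SVP. The two new bonds show a bond order of 0.24 for C8-C4 at the transition state and a bond order of 0.08 for N1-C7. Among the bonds of the partners themselves, the saddle point keeps a bond order of 1.92 for C8-N6, a bond order of 1.69 for C4-C7 and a bond order of 1.53 for N1-N6. C8-C4 stands at 24% of its change in bond order, and N1-C7 stands at 9% of its change in bond order. On average the two forming bonds stand at 16% of their change in bond order. On the position of the saddle point, the blind forecast that the transition state would be central does not hold: the saddle point is early. The calculation adds that the path runs in one stage, and along the path N1-C7 lags behind C8-C4. The same structure has a synchronicity of 0.54 at the transition state. Charge passes between the partners here, and partner A has taken up 0.11 e of charge at the transition state, while partner B has given up 0.11 e of charge at the transition state.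

The energies remain. For those that come next, the setting, unless another is named: free energy (harmonic, 1 atm), ωB97M-V/def2-TZVP//B3LYP-D3(BJ)/def2-SVP, the gas phase, with a barrier measured from the complex of the two partners. What do the orbitals of the two partners look like? Partner A has the HOMO of partner A at -6.5 eV at B3LYP-D3(BJ)/def2-SVP and the LUMO of partner A at -1.6 eV at B3LYP-D3(BJ)/def2-SVP. Partner B has the HOMO of partner B at -6.7 eV at B3LYP-D3(BJ)/def2-SVP and the LUMO of partner B at 0.5 eV at B3LYP-D3(BJ)/def2-SVP. The gap from the HOMO of partner A to the LUMO of partner B at B3LYP-D3(BJ)/def2-SVP, 7.0 eV, is larger than the gap from the HOMO of partner B to the LUMO of partner A at B3LYP-D3(BJ)/def2-SVP, 5.2 eV.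

Which partner pays for the reshaping, and what does the contact return? On the reshaping, the electronic distortion energy of partner B at B3LYP-D3(BJ)/def2-SVP in the gas phase, 2.5 kcal/mol, is smaller than that of partner A, 11.8 kcal/mol. Next comes an electronic interaction energy of -13.5 kcal/mol between the two distorted partners at the transition state at B3LYP-D3(BJ)/def2-SVP in the gas phase. The step as a whole carries a -59.3 kcal/mol reaction energy between the minima at the two ends of the path, in free energy (harmonic, 1 atm) at ωB97M-V/def2-TZVP//B3LYP-D3(BJ)/def2-SVP in the gas phase. How high does the step stand? The climb comes out as an 11.9 kcal/mol barrier above the complex of the two partners, in free energy (harmonic, 1 atm) at ωB97M-V/def2-TZVP//B3LYP-D3(BJ)/def2-SVP in the gas phase. The blind forecast of 20.0 kcal/mol for the barrier in free energy (harmonic, 1 atm) above the complex of the two partners at ωB97M-V/def2-TZVP//B3LYP-D3(BJ)/def2-SVP in the gas phase turned out 8.1 kcal/mol too high.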